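`O=[c:2]1[o:7][c:8](-c2ccc(Cl)s2)[n:4][s:3]1`

Look at the ring as drawn. It has five members: C2, O7, C8, N4 and S3. C2 carries the carbonyl oxygen and sits between O7 and S3. C8 carries a chlorothienyl group and sits between O7 and N4. What becomes of this ring? Here is the step: `O=[c:2]1[o:7][c:8](-c2ccc(Cl)s2)[n:4][s:3]1>>O=[C:2]=[O:7].Clc1ccc([C:8]#[N+:4][S-:3])s1`.

As drawn, from left to right, this step is a loss of carbon dioxide from a 1,3,4-oxathiazol-2-one to a nitrile sulfide.

Which bonds go? C8-O7 breaks and S3-C2 breaks. C2 leaves with O7 and its carbonyl oxygen as carbon dioxide, and the chain of C8, N4 and S3 stays on the chlorothienyl group.

What would you forecast from the structures alone? The forecaster reasoned that the barrier pays for the lost stabilization of the ring and for building the nitrile sulfide. It reasoned that this bill comes due before the driving force of carbon dioxide is collected. The forecaster expected the chlorothienyl group to ease the barrier through conjugation with the emerging triple bond. For the overall energy, the forecaster judged that forming carbon dioxide would nearly cancel the cost of the dipole and the destroyed ring, and it expected a step that ends uphill.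

Now let us put energies on this. For everything below, what follows is electronic energy at ωB97M-V/def2-TZVP on geometries from B3LYP-D3(BJ)/def2-SVP in the gas phase wherever nothing else is named, with each barrier counted from the reactant at its lowest located minimum. How high is the saddle point? The calculation gives a 42.9 kcal/mol barrier in electronic energy above the reactant at its lowest located minimum at ωB97M-V/def2-TZVP//B3LYP-D3(BJ)/def2-SVP in the gas phase. The blind forecast of 34.0 kcal/mol for the barrier in electronic energy above the reactant at its lowest located minimum at ωB97M-V/def2-TZVP//B3LYP-D3(BJ)/def2-SVP in the gas phase was 8.9 kcal/mol too low.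

Is that the only way to quote it? Walk through the kinds of energy with me. With zero-point energy included, you reach a 40.8 kcal/mol barrier in electronic energy with zero-point energy above the reactant at its lowest located minimum at ωB97M-V/def2-TZVP//B3LYP-D3(BJ)/def2-SVP in the gas phase. Enthalpy brings you to a 41.3 kcal/mol barrier in enthalpy above the reactant at its lowest located minimum at ωB97M-V/def2-TZVP//B3LYP-D3(BJ)/def2-SVP in the gas phase. Turn to free energy and you meet a 38.8 kcal/mol barrier in free energy (harmonic, 1 atm) above the reactant at its lowest located minimum at ωB97M-V/def2-TZVP//B3LYP-D3(BJ)/def2-SVP in the gas phase. Treat the low modes after Grimme and you have a 39.6 kcal/mol barrier in free energy (low modes after Grimme, 1 atm) above the reactant at its lowest located minimum at ωB97M-V/def2-TZVP//B3LYP-D3(BJ)/def2-SVP in the gas phase.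

What is a standard state? For a dissolved species, it is the reference concentration at which its free energy is quoted. On the molar footing, the harmonic treatment stands at a 38.8 kcal/mol barrier in free energy (harmonic, 1 M) above the reactant at its lowest located minimum at ωB97M-V/def2-TZVP//B3LYP-D3(BJ)/def2-SVP in the gas phase. The Grimme treatment of the low modes stands at a 39.6 kcal/mol barrier in free energy (low modes after Grimme, 1 M) above the reactant at its lowest located minimum at ωB97M-V/def2-TZVP//B3LYP-D3(BJ)/def2-SVP in the gas phase.

And where does the count start? The minimum at the reactant end of the path is a starting point of its own, and from it you read a 42.9 kcal/mol barrier in electronic energy above the minimum at the reactant end of the path at ωB97M-V/def2-TZVP//B3LYP-D3(BJ)/def2-SVP in the gas phase.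

Where does the step lead? The step ends with an 18.3 kcal/mol reaction energy in electronic energy between the minima at the two ends of the path at ωB97M-V/def2-TZVP//B3LYP-D3(BJ)/def2-SVP in the gas phase. Beside it stands an 8.0 kcal/mol reaction energy in electronic energy between the minima at the two ends of the path at B3LYP-D3(BJ)/def2-SVP in the gas phase. Next comes a 22.6 kcal/mol reaction energy in electronic energy between the separate, relaxed molecules of the two sides at ωB97M-V/def2-TZVP//B3LYP-D3(BJ)/def2-SVP in the gas phase. The blind forecast of 7.0 kcal/mol for the reaction energy in electronic energy between the separate, relaxed molecules of the two sides at ωB97M-V/def2-TZVP//B3LYP-D3(BJ)/def2-SVP in the gas phase was 15.6 kcal/mol too low.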